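`CN1[CH2:5][CH:1]=[C:9](C2CCC2)[CH2:4]1`

A methyl group on the ring nitrogen and a cyclobutyl group on C9 are what the ring carries besides hydrogen in the reaction as drawn, `CN1[CH2:5][CH:1]=[C:9](C2CCC2)[CH2:4]1>>Cn1[cH:5][cH:1][c:9](C2CCC2)[cH:4]1.[H][H]`. The starting material, `CN1[CH2:5][CH:1]=[C:9](C2CCC2)[CH2:4]1`, is a five-membered ring of four carbons and one nitrogen, with one carbon-carbon double bond in it. Going round the ring from the nitrogen, the atoms run C5, C1, C9, C4 and back to the nitrogen. C5 and C4 are the two methylene carbons of the ring, and each is bonded to the nitrogen that bears the methyl group. C5 holds H5 and C4 holds H4, and each of these carbons holds another hydrogen that stays in place. C1 and C9 are the two carbons of the drawn double bond. C1 carries a hydrogen, and C9 carries the cyclobutyl group. The cyclobutyl group therefore stands directly on the double bond and right next to C4, while the neighbour of C5 on the carbon side is C1, with its hydrogen. That substituent is a saturated ring of four carbons, joined to the main ring by one bond.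

The step drawn here, read from left to right, is a loss of dihydrogen from a five-membered ring (a 1,4-elimination across the ring).

On the right of the arrow stand two products: `Cn1[cH:5][cH:1][c:9](C2CCC2)[cH:4]1`, the same ring with its methyl group and its cyclobutyl group in their places, and `[H][H]`, dihydrogen. Around the hydrogens, H5-C5 breaks, C4-H4 breaks, and H5-H4 forms. The new molecule is built from one hydrogen of C5 and one hydrogen of C4, the two carbons that flank the nitrogen. The carbon frame changes in the same step: C5-C1 rises to a double bond, C9-C4 rises to a double bond, and C1-C9 drops to a single bond. The one double bond of the starting ring is replaced by two double bonds, which stand on either side of C1-C9. C5 and C4 each end up with one hydrogen. Every ring atom stays in the ring, and the bonds to the nitrogen are absent from the list of changes.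

A bond's progress is the share made of its change in Wiberg bond order from end to end of the path; the energies, electronic, in the gas phase, at B3LYP-D3(BJ)/def2-SVP, count from the minimum at the reactant end of the path. 46.2 kcal/mol is the barrier, +3.9 kcal/mol the reaction energy. The saddle point in numbers: H5-H4 1.12 Å (bond order 0.40), H5-C5 1.51 Å (bond order 0.48) and C4-H4 1.50 Å (bond order 0.48). There the three forming and breaking bonds have come 45% of their way on the mean; in its class, 128 steps computed alike, the median is 47% and eight of ten lie between 45% and 55%: this step lies at the lower edge of that span, within a point of its end. Of these steps the half with a reaction energy of +10.1 kcal/mol or under has its saddle points at a median of 45%, the other half at 48%: in this class the bonds have come less far at the saddle points of the less uphill steps; this step is of the less uphill half. Beside two other classes computed alike, from the most downhill on, each with its median reaction energy and the median of how far the bonds have come at its saddle points: an allylboration of an aldehyde, 67 steps: -36.4 kcal/mol, 38%; a transfer of two hydrogens from an amine borane to a carbonyl group, 97 steps: -15.3 kcal/mol, 38%; this step's class, 128 steps: +10.1 kcal/mol, 47%. Eight of ten or more of the steps of this step's class keep within 8 points of its median; allow for as much on a next step of the class; less far the less uphill that next step is.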